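Look at the groups around the reacting atoms in this step: `Cc1c[n:8][cH:3]o1>>Cc1c[nH:8][c-:3][o+]1`. What changes in this step is this: a hydrogen-nitrogen bond forms and a carbon-hydrogen bond breaks; the class of this step holds steps that start from one molecule, taken from two public data sets and computed anew, that share one pattern of such changes with it. Of a structure only the changing bonds, and which of them have an atom in common, decide on membership; 9 non-hydrogen atoms is the largest member's size.

What do you have on the left? An oxazole: a ring of five atoms, with a methyl group on the ring carbon next to the ring oxygen. Which atoms of that ring take part? C3 stands between N8 and the ring oxygen, and H3 is the one group it carries. N8 carries no hydrogen as drawn; its two neighbours are C3 and a ring carbon that has a hydrogen of its own. The methyl group stands on neither reacting atom, and neither of its neighbours is a reacting atom either.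

What has to change? H3 starts on C3 and ends on N8, and you can see that these two atoms are directly bonded to each other in the ring. The C3-H3 bond breaks and the N8-H3 bond forms. And what is new on the right? N8 bears the former H3, C3 bears no hydrogen and a formal negative charge, and the ring oxygen bears a formal positive charge.

Geometries from B3LYP-D3(BJ)/def2-SVP; on them electronic energies in the gas phase, barriers from the minimum at the reactant end of the path. -1.3 kcal/mol: by so much this step's barrier moves from M06-2X/def2-TZVP, 73.2 kcal/mol, to ωB97M-V/def2-TZVP, 71.9 kcal/mol. That move has a median of -1.2 kcal/mol in its class (223 steps computed alike) and runs from -2.5 kcal/mol to 0.0 kcal/mol in eight of ten: this step lies inside that span. A median move of -1.2 kcal/mol is less than the scatter around it: the allowance counts for more than the median; take the barrier at M06-2X/def2-TZVP of a next step computed alike and add the median of its class; the barrier at ωB97M-V/def2-TZVP should lie within 1.3 kcal/mol of that: in the class itself that held for eight of ten or more of the steps. Two distances for this step: 1.3 kcal/mol between its barriers at M06-2X/def2-TZVP and at ωB97M-V/def2-TZVP as they stand, 0.1 kcal/mol once the median is added (72.0 kcal/mol): the latter is within the allowance. This step belongs to the 223 steps counted.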